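Which bonds change, and between which labelled atoms, in the step `COC(=O)c1ccc(/[N:8]=[C:9](\C)[N-:7][N+:5]#[C:1]C)cc1>>COC(=O)c1ccc(-[n:8]2[c:1](C)[n:5][n:7][c:9]2C)cc1`, and how high is its barrier?

As drawn, from left to right, this step is a ring closure of an N-imidoyl nitrile imine to a 4H-1,2,4-triazole.

The bond to be made is C1-N8, and the drawing marks no bond as broken outright. The reactant is an open chain attached to a benzene ring. That ring carries a methyl ester group, and N8 stands para to this group on the ring. N8 is doubly bonded to C9. C9 bears a methyl group and is singly bonded to N7. N7 carries the formal negative charge and is bonded to N5, which carries the formal positive charge. N5 is triply bonded to C1, and C1 bears the second methyl group. C1 is the far end of the chain, four bonds along from N8, so a bond between these two atoms joins the chain to itself. In a Kekulé drawing of the product, C1-N5 drops from a triple to a double bond, C9-N8 drops to a single bond, and N7-C9 rises to a double bond. The product is neutral and holds a new five-membered ring, a triazole. In it, C1 has N5 and N8 as its ring neighbours and still bears its methyl group, while N8 is a ring nitrogen bonded to C1, to C9 and to the aryl group, and the formal charges on N5 and N7 are gone.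

The two barriers are taken from the reactant at its lowest located minimum; one level serves throughout, B3LYP-D3(BJ)/def2-SVP, for geometries and harmonic frequencies too; free energies are for an ideal gas at 1 atm, 298.15 K; in this class one molecule passes through the saddle point. To reach a free energy of activation the electronic barrier is corrected for zero-point energy, for thermal enthalpy and, through minus the temperature times its change, for entropy. This step has an electronic barrier of 5.3 kcal/mol; in free energy it stands at 5.9 kcal/mol: a correction of +0.6 kcal/mol. By itself the entropy term is +1.6 kcal/mol: on one molecule's way to the saddle point, translation and nearly all rotation stay as they were. 33 steps of the class are counted: their median correction is +0.7 kcal/mol, and four of five run from +0.4 kcal/mol to +1.2 kcal/mol; this step's correction lies inside that range. The rule to carry over: electronic barrier plus 0.7 kcal/mol gives the barrier in free energy, within 0.5 kcal/mol for at least four in five counted steps. For this step the sum is 6.0 kcal/mol, the computed barrier 5.9 kcal/mol: a gap of 0.1 kcal/mol, inside the margin.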